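Bonds to make and break in `C[Si](C)(C)[N:4]=[N+:1]=[N-:8].CO[C:6]#[CH:7]>>CO[c:6]1[n:8][n:1][n:4]([Si](C)(C)C)[cH:7]1`: N4-C7 and N8-C6 form, while N4-N1, N1-N8 and C7-C6 stay in place with their order going down. The step drawn here, read from left to right, is a 1,3-dipolar cycloaddition of an azide to an alkyne.

The left-hand molecule is trimethylsilyl azide. Its silicon carries three methyl groups and is bonded to N4, the end of an unbranched chain of three nitrogens: N4, N1, N8. As drawn, N4 and N1 share a double bond and N1 and N8 share another, with the formal plus charge on N1 and the formal minus charge on N8. The partner is methoxyacetylene, where C6 and C7 are joined by a triple bond. C6 bears the oxygen of the methoxy group and C7 bears the one hydrogen of the alkyne.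

The drawing fixes which ends pair up: N4, the nitrogen with silicon on it, bonds to C7, the carbon with hydrogen on it, and N8, the terminal nitrogen, bonds to C6, the carbon with the methoxy group. The silicon-nitrogen bond, the carbon-oxygen bonds and the carbon-hydrogen bond at C7 stand on both sides of the arrow, and the methyl groups take part in no bond change.

What is new in the product is a five-membered ring of three nitrogens and two carbons, closed by N4-C7 and N8-C6, with the formal charges gone. N4 is now a ring nitrogen bearing silicon, C6 a ring carbon bearing the methoxy group, and C7 a ring carbon bearing its hydrogen.

Counted from the separated molecules: electronic energies, gas phase, geometries from B3LYP-D3(BJ)/def2-SVP throughout. The barrier of this step: 17.6 kcal/mol at B3LYP-D3(BJ)/def2-SVP; 24.0 kcal/mol at ωB97M-V/def2-TZVP; the move, +6.4 kcal/mol. Eight of ten of the 125 steps of its class computed alike show a move between +5.1 kcal/mol and +6.7 kcal/mol, with a median of +5.8 kcal/mol: this step lies inside that span. Add the class's median to a barrier at B3LYP-D3(BJ)/def2-SVP: in eight of ten or more of these steps the sum lay within 0.9 kcal/mol of the barrier at ωB97M-V/def2-TZVP; on a next step of the class allow for as much. This step's own sum, 23.4 kcal/mol, misses its barrier at ωB97M-V/def2-TZVP by 0.6 kcal/mol: within the allowance.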